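What happens in this step, bond by bond, and how does its barrier come out?

Take the groups on the reacting atoms as the drawing gives them: `Brc1ccc(/[C:4]([CH3:8])=[CH:5]/[CH:3]=[O:1])cc1>>Brc1ccc([C:4](=[CH2:8])/[CH:5]=[CH:3]\[OH:1])cc1`. As drawn, from left to right, this step is a [1,5] sigmatropic shift of hydrogen from a methyl group, cis to the carbonyl group, to the oxygen of an enone or enal, giving a dienol.

In the reactant, C8 is the methyl carbon, and H8 is one of its three hydrogens. C8 sits on C4, which also carries a benzene ring with a bromine para to C4 and is double-bonded to C5. C5 bears one hydrogen and is joined to C3, the aldehyde carbon, which bears one hydrogen of its own and is double-bonded to O1. C8 and O1 are the two ends of the chain of C8, C4, C5, C3 and O1. H8 passes from C8 to O1: the H8-C8 bond breaks and the H8-O1 bond forms. C8-C4 rises to a double bond, which makes C8 a methylene end with two hydrogens. C4-C5 drops to a single bond. C5-C3 rises to a double bond. C3-O1 drops to a single bond, and in the product O1 is the oxygen of a hydroxyl group on C3.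

The barriers told here are electronic energies, all at B3LYP-D3(BJ)/def2-SVP; no structure was relaxed in a solvent model: each such model acts on the gas-phase geometries as they are; the zero of every barrier is the reactant at its lowest located minimum. This step has a barrier of 26.2 kcal/mol in the gas phase and one of 27.4 kcal/mol in a conductor-like polarizable continuum model of acetonitrile, a shift of +1.2 kcal/mol with the change of medium. Among the steps counted for the class, 169 in all, this change of medium moves the barrier by +1.1 kcal/mol in the median; +0.7 kcal/mol to +1.5 kcal/mol covers eight of ten steps; this step belongs to those counted and lies within that span. Should a further step of the class come up, the class's rule gives that step's barrier in the conductor-like model of acetonitrile as the one in the gas phase plus 1.1 kcal/mol; the margin that goes with the estimate is 0.4 kcal/mol (so far does the span reach from its median); the margin is as wide as the shift scatters in the class and says nothing of a model's accuracy. Carried out on this step, the rule gives 26.2 kcal/mol plus 1.1 kcal/mol, that is 27.3 kcal/mol, while the conductor-like model of acetonitrile gives 27.4 kcal/mol; the two lie 0.1 kcal/mol apart, inside the margin; the barrier in the gas phase, left as it is, lies 1.2 kcal/mol from the value computed in the conductor-like model of acetonitrile.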